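Student: When somebody quotes the barrier of this cycloaddition, which number do they mean?

Tutor: Let us begin with the drawn structures. In `C[C:3]#[N+:7][CH2-:8]` the carbon C3 bears a methyl group and is joined to the positively charged N7, which in turn holds the methylene end C8 with its formal negative charge. In `C/[CH:1]=[CH:2]/C=O` C1 bears a methyl group and C2 bears the aldehyde group. C3-C2 forms and C8-C1 forms, so a ring closes, and the product `CC1=NC[C@@H](C)[C@@H]1C=O` is a five-membered ring.

A forecaster who saw only these structures expected a barrier not far above the separated molecules. The forecaster reasoned that C8 should be the nucleophilic end of the ylide (probably a mistake, as in a simple nitrile ylide that end is usually the nitrile carbon, here C3) and that the aldehyde group should make C1 the electrophilic carbon. It reasoned that the ylide's occupied orbital would lie close to the empty orbital of the enal, and that bending the linear ylide would be the cost to pay. For the reaction energy the forecaster expected a strongly negative value, since two sigma bonds would replace pi bonding.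

Now a convention is needed: the level is ωB97M-V/def2-TZVP//B3LYP-D3(BJ)/def2-SVP in the gas phase and the energies are given in electronic energy, unless something else is named; a barrier is counted from the separated molecules. With that fixed, the saddle point stands as a 1.4 kcal/mol barrier in electronic energy above the separated molecules at ωB97M-V/def2-TZVP//B3LYP-D3(BJ)/def2-SVP in the gas phase. On this climb, the blind forecast of 6.0 kcal/mol for the barrier in electronic energy above the separated molecules at ωB97M-V/def2-TZVP//B3LYP-D3(BJ)/def2-SVP in the gas phase came out 4.6 kcal/mol too high. The product side closes with a reaction energy in electronic energy between the separate, relaxed molecules of the two sides at ωB97M-V/def2-TZVP//B3LYP-D3(BJ)/def2-SVP in the gas phase that comes to -73.1 kcal/mol. The blind forecast of -62.0 kcal/mol for the reaction energy in electronic energy between the separate, relaxed molecules of the two sides at ωB97M-V/def2-TZVP//B3LYP-D3(BJ)/def2-SVP in the gas phase came out 11.1 kcal/mol too high.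

Next, walk through the kinds of energy. For the vibrational ground level, going from electronic energy to electronic energy with zero-point energy at B3LYP-D3(BJ)/def2-SVP in the gas phase raises the barrier, counted from the separated molecules, by 1.2 kcal/mol. With the thermal terms included, going from electronic energy to enthalpy at B3LYP-D3(BJ)/def2-SVP in the gas phase moves the barrier, counted from the separated molecules, by 0.6 kcal/mol, which counts as about the same. The same saddle point then appears as a 14.7 kcal/mol barrier in free energy (harmonic, 1 atm) above the separated molecules at ωB97M-V/def2-TZVP//B3LYP-D3(BJ)/def2-SVP in the gas phase. The treatment after Grimme places each vibration's entropy between that of a harmonic oscillator and that of a free rotor, closer to the rotor the softer the vibration, while zero-point energy and enthalpy stay harmonic. Treated that way, one finds a 15.1 kcal/mol barrier in free energy (low modes after Grimme, 1 atm) above the separated molecules at ωB97M-V/def2-TZVP//B3LYP-D3(BJ)/def2-SVP in the gas phase. Changing the standard state of the harmonic value leaves a 12.9 kcal/mol barrier in free energy (harmonic, 1 M) above the separated molecules at ωB97M-V/def2-TZVP//B3LYP-D3(BJ)/def2-SVP in the gas phase.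

Finally, ask from where the count starts. The two partners can first form a complex, and from it the calculation has a 5.6 kcal/mol barrier in electronic energy above the complex of the two partners at ωB97M-V/def2-TZVP//B3LYP-D3(BJ)/def2-SVP in the gas phase. In free energy that second zero yields an 8.7 kcal/mol barrier in free energy (harmonic, 1 M) above the complex of the two partners at ωB97M-V/def2-TZVP//B3LYP-D3(BJ)/def2-SVP in the gas phase. As for the distance between the two zeros, counted from the complex of the two partners the barrier in electronic energy at B3LYP-D3(BJ)/def2-SVP in the gas phase is 6.6 kcal/mol higher than counted from the separated molecules. One caution: in a basis of this size each partner borrows the other's basis functions once the two are close, which lowers the complex and the transition state by a few kcal/mol against the separated molecules (basis-set superposition).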